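`Cc1ccc([S@H+:5][SiH2-:7])cc1`

You have two bonds to deal with today, Si7-H5 to be made and S5-H5 to be broken, and here is the step as drawn: `Cc1ccc([S@H+:5][SiH2-:7])cc1>>Cc1ccc([S:5][SiH3:7])cc1`. The step drawn here, read from left to right, is a shift of a hydrogen from sulfur to silicon in the Lewis adduct of a silylene with a single thiol molecule, the second half of the insertion into the S-H bond, computed in the gas phase. What do you see on the left? The molecule has a benzene ring with a methyl group para to the sulfur, and one ring carbon is bonded to S5. S5 has three neighbours, that ring carbon, H5 and Si7, and carries a formal positive charge. What about Si7? It is bonded to S5 and to two hydrogens of its own, and it carries the formal negative charge. Now read the right side, a neutral molecule: Si7-H5 is the new bond, S5 bears the ring and Si7 with no hydrogen, and Si7 bears three hydrogens. Both barriers are electronic energies in the gas phase, counted from the reactant at its lowest located minimum, on geometries from B3LYP-D3(BJ)/def2-SVP. This step's barrier reads 12.6 kcal/mol at B3LYP/def2-SVP and 13.1 kcal/mol at B3LYP-D3(BJ)/def2-SVP, a move by +0.5 kcal/mol. In its class the 141 steps computed alike have a median move of +0.7 kcal/mol; eight of ten moves range from -0.7 kcal/mol to +2.0 kcal/mol: this step lies inside that span. The class moves by +0.7 kcal/mol in the median, by less than its allowance; on a single step the median may help or not; the B3LYP-D3(BJ)/def2-SVP barrier of a next step computed alike is estimated from its B3LYP/def2-SVP barrier by adding the class's median, and 1.4 kcal/mol is the allowance: it held in eight of ten or more of these steps. With no median added, this step's two barriers, 12.6 kcal/mol and 13.1 kcal/mol, are 0.5 kcal/mol apart; the median puts the sum at 13.3 kcal/mol, a distance of 0.2 kcal/mol: within the allowance. The 141 steps counted include this step.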